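Let us begin with what the forecaster has in front of it: the two drawn structures, the bond that forms, the level and the medium, and not one number from the calculation. We write the step on the board: `c1([c:9](C)[cH:5][c:1](Oc2ccccc2)cc1)NC(=O)c1c2n(nc1O)cccc2.[CH3:8]>>[C@@H:5]1([C:1](C=CC(NC(=O)c2c(O)nn3ccccc32)=[C:9]1C)Oc1ccccc1)[CH3:8]`. The change drawn is an attack of a small carbon radical at a ring carbon of a six-membered aromatic ring. The methyl radical brings C8. C5 is the ring carbon bearing a hydrogen, and it sits between C9, which bears a methyl group, and C1, which bears the phenoxy group. C5-C8 forms, and in the product C5-C1 and C9-C5 are drawn as single bonds.

What can we reason from this alone? The forecaster reasoned that the new bond would cost the ring its aromatic character, and it concluded that a real barrier should stand before the adduct. The forecaster argued that the oxygen on C1 and the methyl on C9 should stabilise the radical in the adduct. The forecaster expected only part of that help to be felt at the saddle point. The forecaster thought the two neighbours of C5 would get in the way of the incoming methyl. The forecaster judged that penalty to be small because the attack should come roughly perpendicular to the ring. The forecaster concluded that stabilisation would slightly outweigh that penalty, and that the barrier should sit a little below that of plain benzene. The forecaster pictured an early transition state, and it expected the attacking carbon to stand well off C5 in a long forming bond.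

Now we turn to the energies. Gas-phase electronic energy is meant, measured from the isolated molecules. The neural network potential OrbMol v2 yielded the energies and geometries. Addition of the methyl radical at C5 costs a 7.7 kcal/mol barrier. The blind guess of 7.5 kcal/mol for the barrier lay 0.2 kcal/mol too low. For the reaction as a whole, the calculation gives a -17.6 kcal/mol reaction energy between the separate, relaxed molecules of the two sides. A single initial conformer lies behind the barrier.

We look next at the ring around C5. On the C1 side we have C5-C1 at 1.39 Å at the reactant end, C5-C1 measuring 1.41 Å in the transition state and C5-C1 measuring 1.49 Å at the product end of the path. On the C9 side we have C9-C5 of length 1.39 Å at the reactant end, C9-C5 measuring 1.41 Å at the saddle and C9-C5 measuring 1.51 Å at the path's end. That brings us to the new bond itself. The product has C5-C8 measuring 1.55 Å at the product end of the path, and the saddle point has C5-C8 of length 2.18 Å at the saddle point. The forecast of 2.30 Å for C5-C8 proved 0.12 Å too long. The potential mimics ωB97M-V in def2-TZVPD. The energy of the separated reactants was raised by four tenths of a kcal/mol, to match DFT on similar steps.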